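`Brc1ccc([C@H:1]2[CH:3]=[CH:4][CH2:2]2)cc1`

Start with the bonds that have to change, C1-C2, C1-C3, C4-C2 and C3-C4, and keep those labels in view as you read the reaction: `Brc1ccc([C@H:1]2[CH:3]=[CH:4][CH2:2]2)cc1>>Brc1ccc(/[CH:1]=[CH:3]/[CH:4]=[CH2:2])cc1`. As drawn, from left to right, this step is an electrocyclic ring opening of a cyclobutene.

What are you looking at on the left? The reactant `Brc1ccc([C@H:1]2[CH:3]=[CH:4][CH2:2]2)cc1` has a ring of four carbon atoms, and you walk round it as C1, C3, C4, C2 and back to C1. C3 and C4 carry the ring's double bond. C2 is a methylene carbon, joined to C4 and to C1. C1 holds one hydrogen and a para-bromophenyl group, and it is drawn as a stereocentre.

And on the right? The product `[CH2:2]=[CH:4]/[CH:3]=[CH:1]/c1ccc(Br)cc1` is an open chain of the same four carbons, in the order C1, C3, C4, C2, with the aryl ring on C1 and a methylene end at C2. In the product, C1 is a double-bond carbon with one hydrogen and the aryl ring. The C1-C3 double bond is drawn trans: the aryl ring and C4 stand on opposite sides of it.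

Now take the step bond by bond. C1-C2 breaks, and it is the one bond that does. C1-C3 rises to a double bond. C4-C2 rises to a double bond. C3-C4 drops to a single bond. Does any new connection appear among these four carbons? No: the pairs joined in the chain of the product are already joined in the reactant, so what changes in them is their order.

What sits at the reacting atoms? The para-bromophenyl group on C1 is the one substituent among them. C2, C3 and C4 bear hydrogen alone: two on C2, one each on C3 and C4. Through C1, the aryl group stands next to both C2 and C3, the two carbons whose bonds to C1 change. The bromine stands on the aryl ring, at the carbon opposite the one attached to C1, and it stays there in the product.

So you have one breaking bond, C1-C2, to follow from reactant to product. How far along that path does the saddle point lie, and where does this step stand among its like?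

At B3LYP-D3(BJ)/def2-SVP in the gas phase: electronic energies, counted from the minimum at the reactant end of the path; a bond's progress is the share made of its change in Wiberg bond order between the path's two ends. 27.3 kcal/mol is the barrier, -13.5 kcal/mol the reaction energy. At the saddle point C1-C2 measures 2.15 Å (bond order 0.57). The 210 steps of its class, computed alike, have a median of 45% for how far the breaking bond has come at the saddle point, and eight of ten lie between 41% and 49%; here it is 45%: this step lies inside that span. Up to a reaction energy of -9.5 kcal/mol, their median, these steps make up the more downhill half, with saddle points at a median of 46%; the other half at 43%: 3 points apart, the more downhill half the further along, but step by step no tie bears it out (a correlation of +0.08 between reaction energy and progress): in this class the two halves do not part clearly; this step is of the more downhill half. From class to class: of the 87 classes computed alike, the third whose median reaction energies are the most downhill (-107.9 kcal/mol to -31.5 kcal/mol) has its classes' saddle points at a median of 27%, the middle third 39%, the third at the uphill end (-9.5 kcal/mol to +39.7 kcal/mol) 51%; this step's class, at -9.5 kcal/mol, is of the last third; for related steps textbooks know this direction, the more downhill the earlier the saddle point, as the Hammond postulate; inside this step's own class, as said, the halves do not show it. On a next step of this step's class allow for 4 points to either side of the class's median: eight of ten or more of its steps lie within that.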